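A: Start with the rings of `c1(C)c(O)c(c(C)c2c1CC[C@@:1](C)([C:5]([NH:4][c:2]1nccc[cH:3]1)=[O:6])[O:7]2)C`, compound P: a benzene ring carrying methyl groups and a hydroxyl group, fused along one edge to a six-membered ring that holds the oxygen O7.

B: In that second ring, C1 is bonded to O7, to a methyl group and to the carbonyl carbon C5. From C5 the chain runs through N4 to C2, a carbon of a pyridine ring, and C3 is the neighbouring ring carbon.

A: The partner is `s1c(ccc1)-c1o[c:11](nn1)[NH:10][C:14](c1[n:12]c(C(F)(F)F)ccc1)=[O:13]`, compound Q: a pyridine ring with a trifluoromethyl group on one carbon beside N12 and the carbonyl carbon C14 on the other. From C14 the chain runs through N10 to C11, a carbon of a five-membered oxadiazole ring, whose other ring carbon bears a thiophene ring.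

B: A neural network potential named OrbMol v2 supplied both geometries and energies.

A: Look at the moving part in the drawings. Each carbonyl carbon holds an oxygen and a nitrogen, and each nitrogen holds one hydrogen and an aromatic ring.

B: Each shows a turn around the bond from carbon to nitrogen in an N-aryl amide.

A: The surroundings part ways there. C5 sits on the saturated carbon C1, while C14 sits on a pyridine carbon. N4 leads to a six-membered ring, and N10 leads to a five-membered one.

B: These molecules differ in more than the groups beside the axis.

A: Take compound P first, and fix the energy scale before any climbing.

B: Values are gas-phase electronic energy, measured from the first minimum.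

A: The first climb is a barrier of 17.9 kcal/mol for compound P.

B: One starting conformer of each molecule was followed.

A: The second minimum of compound P sits 9.1 kcal/mol above the first, leaving 8.8 kcal/mol for the reverse step of compound P.

B: The side of O6 of compound P is held by C2 at the outset and by H4 at the finish. The dihedral angle O6-C5-N4-H4 of compound P is about 180° at the outset, 111° at the top and about 15° at the finish.

A: At the top the torsion angle O6-C5-N4-C2 of compound P comes to -116°; it is about 5° at the outset and about -170° at the finish. At the top both groups on N4 of compound P lean away from O6, one on each face of the carbonyl plane.

B: What happens at the axis and at the nitrogen? C5-N4 of compound P goes from 1.36 Å at the outset to 1.44 Å at the top and to 1.37 Å at the finish. The sum of the three bond angles at N4 of compound P moves from 360° through about 345° at the top to 360°.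

A: C5-C1 of compound P is 1.54 Å at the outset, 1.55 Å at the top and 1.55 Å at the finish.

B: Now read the neighbours: O7 sits on C1, the neighbour of C5, and H4 sits on N4, the other neighbour of C5. At the outset the contact H4···O7 of compound P is 2.2 Å, at the top 2.9 Å, at the finish 3.9 Å.

A: And the pyridine ring? The group joined through N4-C2 of compound P turns as well. The tilt about N4-C2, counted from flat, of compound P moves from about 5° through about 35° at the top to about 50°.

B: On to compound Q, where N12 stands in the ring beside the carbon holding C14, and H10 sits on N10.

A: Next comes a 12.6 kcal/mol barrier for compound Q. Counted from the start, the final form of compound Q is 1.7 kcal/mol higher.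

B: At the outset C11 of compound Q stands on the side of O13, and at the finish H10 does. At the outset C14-N10 of compound Q is 1.37 Å, at the top 1.45 Å, at the finish 1.38 Å.

A: The distance H10···N12 of compound Q moves from 2.2 Å through 2.6 Å at the top to 3.8 Å.

B: And the oxadiazole ring? The group joined through N10-C11 of compound Q turns as well.

A: A word on where the energies come from.

B: The potential was trained to match ωB97M-V in def2-TZVPD.

A: And a word on how far the search went.

B: Each molecule has one located saddle point here, and more may exist.

A: Then set the two climbs side by side.

B: Compound Q passes over a barrier 5.3 kcal/mol lower than that of compound P.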